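Student: How do the two new carbon-carbon bonds develop when this ylide closes a ring onto the alkene, and how high is the climb?

Tutor: Begin with the drawn structures. For the names, partner A is `[CH2-:2]/[N+:3](C)=[CH:8]/C#N`, which bears C2, N3 and C8, and partner B is `[CH2:4]=[CH:1]CC#N`, which bears C1 and C4. In partner A the nitrogen N3 carries a methyl group and a formal positive charge, C2 is a bare methylene end drawn with the negative charge, and C8 bears a cyano group. In partner B the atom C4 is the unsubstituted end of the double bond, while C1 carries a cyanomethyl arm, so the cyano group there is one methylene away from the alkene. The whole change is `C/[N+:3]([CH2-:2])=[CH:8]\C#N.N#CC[CH:1]=[CH2:4]>>C[N:3]1[CH2:2][C@@H:1](CC#N)[CH2:4][C@H:8]1C#N`. The bond C8-C4 forms and the bond C2-C1 forms, and the product is a five-membered ring holding one nitrogen.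

What would one say from the drawing alone? The forecaster reasoned that the filled orbital of the ylide would push into the empty orbital of the alkene. It reasoned, probably mistakenly, that the methylene carbon should hold the greater part of the ylide's charge, since the cyano group would pull density away from the other end; in fact a cyano group stabilises negative charge on the carbon that bears it, here C8. The forecaster concluded that the methylene end would attack sooner, and that its bond should be the shorter and more advanced of the two. For the climb, the forecaster argued that a cyano-stabilised ylide meeting an alkene with no real activation should need more energy than additions to activated alkenes.

Now to the optimised endo saddle point, where C8-C4 at the transition state, 2.41 Å, is longer than C2-C1, 2.34 Å. On the bond to the cyano-bearing carbon, the blind forecast of 2.33 Å for C8-C4 at the transition state was 0.08 Å too short, which counts as a hit. The forecast of 2.22 Å for C2-C1 was 0.12 Å too short, which counts as a hit.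

Lengths are one yardstick and bond orders another; here charges are IAO charges and bond orders are Wiberg bond orders in the IAO basis, at B3LYP-D3(BJ)/def2-SVP. By that yardstick the bond order of C8-C4 at the transition state, 0.28, and that of C2-C1, 0.31, are about the same. As to which bond has come further, the blind forecast that C2-C1 would be further along than C8-C4 at the transition state does not hold: at the transition state, C2-C1 and C8-C4 are about equally far along. Regarding the place of this point on the path, the saddle point is early, and the two forming bonds have made 28% of their change in bond order on average at the transition state.

Only now the energy, with one convention stated: what follows is electronic energy at ωB97M-V/def2-TZVP on geometries from B3LYP-D3(BJ)/def2-SVP in the gas phase wherever nothing else is named, with each barrier counted from the complex of the two partners. The calculation finds a barrier in electronic energy above the complex of the two partners at ωB97M-V/def2-TZVP//B3LYP-D3(BJ)/def2-SVP in the gas phase that comes to 7.1 kcal/mol. Concerning this height, the blind forecast of 15.0 kcal/mol for the barrier in electronic energy above the complex of the two partners at ωB97M-V/def2-TZVP//B3LYP-D3(BJ)/def2-SVP in the gas phase was 7.9 kcal/mol too high. Beyond the saddle point the ring closes with a reaction energy in electronic energy between the minima at the two ends of the path at ωB97M-V/def2-TZVP//B3LYP-D3(BJ)/def2-SVP in the gas phase that comes to -54.2 kcal/mol.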